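`Cc1ccc([C:7](=O)[O:1]/[CH:5]=[CH:2]\[CH:6]=[N:9]\C)cc1>>Cc1ccc([C:7](=O)[N:9](C)/[CH:6]=[CH:2]\[CH:5]=[O:1])cc1`

`C[Si](C)(C)C[C:7](=O)[O:1]/[CH:5]=[CH:2]\[CH:6]=[N:9]\C>>C[Si](C)(C)C[C:7](=O)[N:9](C)/[CH:6]=[CH:2]\[CH:5]=[O:1]`

The two reactions drawn here belong to one class: read from left to right, each is a 1,5-shift of an acyl group from oxygen to nitrogen.

Same in the 4-methylphenyl member and the (trimethylsilyl)methyl member: a five-atom chain runs O1, C5, C2, C6, N9. O1 is the ester oxygen, C5 and C2 share a carbon-carbon double bond, C6 and N9 share an imine double bond, and N9 carries a methyl group. C5, C2 and C6 each carry one hydrogen. C7 is the acyl carbon, bonded to O1 and to its carbonyl oxygen. Each reactant is therefore an enol ester with an imine at the other end of the chain.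

The bond changes are the same for the two reactions. N9-C7 forms and O1-C7 breaks, which hands the acyl group from O1 to N9. Along the chain, C2-C5 drops to a single bond, C6-C2 rises to a double bond, N9-C6 drops to a single bond, and C5-O1 rises to a double bond.

The one changed group sits directly on C7, an atom that gains one bond and loses another in this step. In the 4-methylphenyl member it is a benzene ring bonded to C7 through a ring carbon, with a methyl group at the para position. In the (trimethylsilyl)methyl member it is a methylene carbon bonded to C7, and this carbon carries a silicon atom with three methyl groups.

In each product, N9 is an amide nitrogen bearing the acyl group, its methyl group and the C6 end of an alkene, and C5 is an aldehyde carbon.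

Both members' barriers are counted from the reactant at its lowest located minimum; one set of geometries, from B3LYP-D3(BJ)/def2-SVP, serves both levels; electronic energy and the gas phase hold for every barrier here; at 1.0 kcal/mol or less a gap counts as too close to call.

At B3LYP-D3(BJ)/def2-SVP one finds a barrier of 13.6 kcal/mol for the 4-methylphenyl member and of 13.7 kcal/mol for the (trimethylsilyl)methyl member; at 0.1 kcal/mol apart the two are too close to call.

The 4-methylphenyl member comes to a barrier of 15.3 kcal/mol at ωB97M-V/def2-TZVP, the (trimethylsilyl)methyl member to one of 16.7 kcal/mol; the 4-methylphenyl member's is the lower by 1.4 kcal/mol.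

The change from B3LYP-D3(BJ)/def2-SVP to ωB97M-V/def2-TZVP moves the 4-methylphenyl member's barrier by +1.7 kcal/mol and the (trimethylsilyl)methyl member's by +3.0 kcal/mol; the (trimethylsilyl)methyl member's barrier less the 4-methylphenyl member's makes a gap of +0.1 kcal/mol before the change and of +1.4 kcal/mol after, a move of 1.3 kcal/mol.

Among 171 counted pairs that 150 reactions of the class form, the median size of a barrier's move is 2.8 kcal/mol, that of a gap's move 0.5 kcal/mol; 1.2 kcal/mol or less holds for eight of ten gaps; 104 of the pairs have a gap that is called at B3LYP-D3(BJ)/def2-SVP: at ωB97M-V/def2-TZVP the order is kept in 94 of these, turned round in none and too close to call in 10; the count holds this pair too.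

With a further pair of the class in view, the gap at ωB97M-V/def2-TZVP is usually found within 1.2 kcal/mol of the gap at B3LYP-D3(BJ)/def2-SVP; against a gap's 0.5 kcal/mol, a barrier's own median move is 2.8 kcal/mol: twice as much or more; none of these numbers says how accurate either level is.

This pair's own move of the gap, 1.3 kcal/mol, lies beyond the 1.2 kcal/mol of eight in ten; and an order that cannot be called at B3LYP-D3(BJ)/def2-SVP is called at ωB97M-V/def2-TZVP: the lower barrier is the 4-methylphenyl member's.

How often such an estimate holds was counted on some computed cases of the class; for further cases it may hold less often.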